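At the reactant end of the path, before any bond has started to change, there are two molecules with no bond between them. The step as drawn is `[CH:6]#[N+:1][CH2-:7].COC(=O)[CH:3]=[C:4](C)C>>COC(=O)[C@@H:3]1[CH2:7][N:1]=[CH:6][C:4]1(C)C`. The step drawn here, read from left to right, is a 1,3-dipolar cycloaddition of a nitrile ylide to an alkene.

The ylide `[CH:6]#[N+:1][CH2-:7]` is a chain of three heavy atoms: C6, N1 and C7. C6 carries one hydrogen and is joined to N1 by a triple bond as drawn. N1 bears the formal positive charge. C7 is a methylene end with the formal negative charge, joined to N1 by a single bond. Both carbon ends of the ylide carry hydrogen and nothing else.

The alkene `COC(=O)[CH:3]=[C:4](C)C` has its double bond between C3 and C4, and its two carbons are substituted differently. C3 carries one hydrogen and a methyl ester group, attached through the carbonyl carbon. C4 carries two methyl groups and no hydrogen.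

In the product `COC(=O)[C@@H:3]1[CH2:7][N:1]=[CH:6][C:4]1(C)C` the two molecules have become one ring of five atoms, running C3, C7, N1, C6, C4 and back to C3. C6-C4 forms, joining the ylide carbon with one hydrogen to the alkene carbon with the two methyl groups. C7-C3 forms, joining the methylene end to the alkene carbon with the ester group. C4-C3 drops to a single bond. The triple bond of the ylide appears in the product as a double bond within the ring. N1-C7 is drawn as a single bond on both sides of the reaction. No bond is drawn as breaking.

The groups stay where they were. The new bond C6-C4 has two methyl groups at one of its carbons and one hydrogen at the other. The new bond C7-C3 has two hydrogens at one of its carbons and, at the other, one hydrogen and the ester group. C3 is drawn as a stereocentre in the product, and C4 is a ring carbon with no hydrogen.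

Energies are electronic, at B3LYP-D3(BJ)/def2-SVP in the gas phase, counted from the complex of the two partners; how far a bond has come means the share made of its change in Wiberg bond order between the path's two ends. 9.0 kcal/mol is the barrier, -59.4 kcal/mol the reaction energy. The saddle point has C6-C4 at 2.26 Å (bond order 0.29) and C7-C3 at 2.65 Å (bond order 0.17). At the saddle point the two forming bonds have come 23% of their way on the mean; its class, 166 steps computed alike, has a median of 23%, with eight of ten from 17% to 27%: this step lies inside that span. Halved at the median of their reaction energies, -61.9 kcal/mol, these steps show a median of 22% at the saddle points of the more downhill half and of 24% in the other half: in this class the bonds have come less far at the saddle points of the more downhill steps; this step is of the less downhill half. Three classes, computed alike and ordered by their median reaction energies, each with that median and, behind it, the median of how far the bonds have come at its saddle points: this step's own class, 166 steps: -61.9 kcal/mol, 23%; 32 steps of the kind a cycloreversion of a primary ozonide to a carbonyl oxide and a carbonyl compound: -10.1 kcal/mol, 54%; 284 steps of the kind a four-electron ring opening of a 1-azetine: -6.2 kcal/mol, 46%. Eight of ten or more of the steps of this step's class keep within 6 points of its median; allow for as much on a next step of the class; less far the more downhill that next step is. For steps of this kind the more reliable ωB97M-V/def2-TZVP puts the reaction energy about 8 kcal/mol lower than B3LYP-D3(BJ)/def2-SVP does, which would make it about -67 kcal/mol for this step. At ωB97M-V/def2-TZVP the median reaction energy for this step's class would be about -70 kcal/mol in place of -61.9 kcal/mol.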